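The forecaster had the drawn structures, the list of changing bonds and the level of the calculation to go on, and saw no number from it. The reactant is `CC(C)[C@H](C)NN`, labelled `C[CH:8]([CH3:2])[C@H:3](C)[NH:5]N`. The products are the alkene `C/[CH:8]=[CH:3]\C` and the hydrazine `[CH3:2][NH:5]N`. Reading the labels, the methyl carbon C2 is bonded to C8 in the reactant and to N5 in the product. C8-C2 breaks, C2-N5 forms and C3-N5 breaks. C3-C8 rises to a double bond. The four reacting atoms C8, C3, N5 and C2 make up a ring of four at the transition state.

The forecaster reasoned that a saturated methyl carbon would have to bridge its old partner and its new one at once, at long distances and with poor overlap. It reasoned that no group in the molecule could give the shifting carbon much help, and that the alkyl groups on the new double bond and the nitrogen receiving the methyl group would not make up for the weak bonding in the four-membered array. The forecaster concluded that the barrier would be very high. For the geometry, the forecaster expected the breaking carbon-nitrogen bond to be considerably stretched. It thought that the breaking carbon-carbon bond would be stretched too, because the methyl carbon should sit about equally distant from both partners. The forecaster judged bond making and bond breaking to be balanced, so it expected a central transition state.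

Now to the saddle point itself, geometry before energy. The calculation gives lengths of 1.96 Å for C2-N5 and 2.53 Å for C8-C2 and 1.58 Å for C3-N5 at the transition state. The methyl carbon thus sits closer to N5 than to C8, whereas the forecaster had expected about equal distances. A word on how bonding is counted here: charges are IAO charges and bond orders are Wiberg bond orders in the IAO basis, at B3LYP-D3(BJ)/def2-SVP on the data set's geometries. Around the methyl carbon the calculation gives C2-N5 with a bond order of 0.50 at the transition state and C8-C2 with a bond order of 0.40. For the two breaking bonds side by side, the bond order of C3-N5 at the transition state, 0.82, is larger than that of C8-C2, 0.40. The bond between the two future alkene carbons comes out as C3-C8 with a bond order of 1.13 at the transition state. As shares of each bond's change: C8-C2 has made 60% of its change in bond order, and C3-N5 has made 18% of its change in bond order. For the new bond to nitrogen, C2-N5 has made 48% of its change in bond order. Over the whole set, on average the three forming and breaking bonds stand at 42% of their change in bond order. For the charges, the calculation gives a charge of -0.36 e on C2 and a charge of -0.35 e on C8.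

What does this arrangement cost? A note on the convention: unless something else is named, an energy here is an electronic energy at B3LYP-D3/TZVP in the gas phase, and a barrier is counted from the reactant as the data set optimised it on its own. The RGD1 data set reports no path followed from this saddle point at a DFT level; it assigned the saddle point to this reaction with a trained classifier; the energies, at B3LYP-D3/TZVP, are the set's own, and the bond orders and charges are ours, at B3LYP-D3(BJ)/def2-SVP on the set's geometries. For the forward direction the calculation gives a barrier in electronic energy at B3LYP-D3/TZVP in the gas phase (above the reactant as the data set optimised it on its own) that comes to 102.4 kcal/mol. Between the two sides it gives a reaction energy of 23.1 kcal/mol in electronic energy at B3LYP-D3/TZVP in the gas phase (between the molecules of the two sides, each as the data set optimised it on its own). For the way back, methylhydrazine adding to the alkene, it gives a reverse barrier in electronic energy at B3LYP-D3/TZVP in the gas phase (above the separate products, each as the data set optimised it on its own) that comes to 79.3 kcal/mol.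

That leaves the verdicts, item by item. On the barrier: the blind forecast of 65.0 kcal/mol for the barrier in electronic energy at B3LYP-D3/TZVP in the gas phase (above the reactant as the data set optimised it on its own) came out 37.4 kcal/mol too low. On the carbon-carbon bond that breaks: the blind forecast of 2.10 Å for C8-C2 at the transition state came out 0.43 Å too short. On the carbon-nitrogen bond that breaks: the forecast of 2.00 Å for C3-N5 came out 0.42 Å too long. On the position of the transition state: the blind forecast that the transition state would be central holds: the transition state is central.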